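Which bonds have to be made and broken in the step `[H]/N=[CH:6]/[C:1](O)=[C:4]=C>>C=[CH:4][C:1](O)=[C:6]=N`, and where does the barrier of this step stand among the steps of its class? This step is classed by the bonds that change in it: a carbon-hydrogen bond forms, a carbon-hydrogen bond breaks, a carbon-carbon single bond becomes a double bond and a carbon-carbon double bond becomes a single bond; the other members are steps that start from one molecule, taken from a public data set and computed anew, that share this pattern. Of a structure only the changing bonds, and which of them have an atom in common, decide on membership; 8 non-hydrogen atoms is the largest member's size. C4-H6 has to be made and C6-H6 has to be broken: C6 and C4 are both bonded to C1, and H6 passes from one to the other across that atom. In the reactant, C6 is the carbon of an imine: it bears H6 and holds the nitrogen by a double bond, and that nitrogen carries a hydrogen of its own. C1 is bonded to C6 by a single bond, carries a hydroxyl group and is joined to C4 by a double bond. C4 is the central carbon of an allene unit: it bears no hydrogen and holds a methylene end by a further double bond. C4, C1, C6 and H6 are the reacting atoms, and at the saddle point they form a ring of four atoms. C1-C6 rises to a double bond, and C1-C4 drops to a single bond. New in the product is a ketenimine unit, with C6 double-bonded to both C1 and the nitrogen and bearing no hydrogen, while C4 now bears the former H6 and forms a vinyl group with the methylene end. Electronic energies in the gas phase, barriers from the minimum at the reactant end of the path; both levels on geometries from B3LYP-D3(BJ)/def2-SVP. Between M06-2X/def2-TZVP and ωB97M-V/def2-TZVP this step's barrier moves by -0.5 kcal/mol: from 66.0 kcal/mol to 65.5 kcal/mol. Of its class 194 steps are computed alike: for them that move has a median of -1.3 kcal/mol, and eight of ten lie between -1.9 kcal/mol and -0.7 kcal/mol: this step lies over the upper end of that span. Take the barrier at M06-2X/def2-TZVP of a next step computed alike and add the median of its class; the barrier at ωB97M-V/def2-TZVP should lie within 0.6 kcal/mol of that: the sum lay that near in eight of ten or more of the steps counted. This step's own barriers, 66.0 kcal/mol at M06-2X/def2-TZVP and 65.5 kcal/mol at ωB97M-V/def2-TZVP, differ by 0.5 kcal/mol; the sum with the median, 64.7 kcal/mol, is 0.8 kcal/mol off, outside the allowance; on this step the median added makes the miss larger, not smaller. The 194 steps counted include this step.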